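`C1COC([C:8](=[O:3])[CH2:5][SiH3:1])O1`

Let us start with what sits where. A silyl group sits on the methylene carbon C5, and C5 is joined to the carbonyl carbon C8, whose oxygen is O3. The ketone's other substituent is a five-membered ring holding two oxygens. Here is the step we have on the board: `C1COC([C:8](=[O:3])[CH2:5][SiH3:1])O1>>C1COC([C:8]([O:3][SiH3:1])=[CH2:5])O1`. The step drawn here, read from left to right, is a 1,3-shift of a silyl group from carbon to oxygen. Si1-O3 forms and Si1-C5 breaks. C5-C8 rises to a double bond, and C8-O3 drops to a single bond.

What should this cost? The forecaster pictured a hypervalent silicon at the transition state, with the departing carbon and the arriving oxygen in the apical positions, a mistaken placement, since the four-membered ring of this shift lets at most one of them be apical. It reasoned that silicon would tolerate such an expansion of coordination. The forecaster expected the carbon-silicon bond to be largely broken before the new bond matured. An unsubstituted silyl group should migrate a little more easily than a substituted one.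

And the balance of the step? The forecaster reasoned that a silicon-oxygen bond would be much stronger than a silicon-carbon bond. It expected this gain to outweigh the cost of trading a carbonyl double bond for a carbon-carbon double bond. The forecaster thought the ring oxygens would withdraw electron density from C8. That should destabilise the carbonyl slightly and push the balance further toward the silyl enol ether.

Now we want energies on the board. The level is ωB97M-V/def2-TZVP//B3LYP-D3(BJ)/def2-SVP in the gas phase, the energies are given in electronic energy and a barrier is counted from the reactant at its lowest located minimum, unless something else is named. The calculation finds a 30.8 kcal/mol barrier in electronic energy above the reactant at its lowest located minimum at ωB97M-V/def2-TZVP//B3LYP-D3(BJ)/def2-SVP in the gas phase. The blind forecast of 32.0 kcal/mol for the barrier in electronic energy above the reactant at its lowest located minimum at ωB97M-V/def2-TZVP//B3LYP-D3(BJ)/def2-SVP in the gas phase proved 1.2 kcal/mol too high, which counts as a hit.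

Let us walk through the kinds of energy from there. With zero-point energy included, we have a 29.7 kcal/mol barrier in electronic energy with zero-point energy above the reactant at its lowest located minimum at ωB97M-V/def2-TZVP//B3LYP-D3(BJ)/def2-SVP in the gas phase. The enthalpy of activation is the enthalpy of the saddle point minus that of the reactant. For our step we get a 29.4 kcal/mol barrier in enthalpy above the reactant at its lowest located minimum at ωB97M-V/def2-TZVP//B3LYP-D3(BJ)/def2-SVP in the gas phase. Free energy comes next, with a 29.6 kcal/mol barrier in free energy (harmonic, 1 atm) above the reactant at its lowest located minimum at ωB97M-V/def2-TZVP//B3LYP-D3(BJ)/def2-SVP in the gas phase. The treatment of the low modes then gives a 29.9 kcal/mol barrier in free energy (low modes after Grimme, 1 atm) above the reactant at its lowest located minimum at ωB97M-V/def2-TZVP//B3LYP-D3(BJ)/def2-SVP in the gas phase. Going from electronic energy to free energy (low modes after Grimme, 1 atm) at B3LYP-D3(BJ)/def2-SVP in the gas phase moves the barrier, counted from the reactant at its lowest located minimum, by 0.9 kcal/mol: the two values count as about the same. For the other standard state, we write down a 29.6 kcal/mol barrier in free energy (harmonic, 1 M) above the reactant at its lowest located minimum at ωB97M-V/def2-TZVP//B3LYP-D3(BJ)/def2-SVP in the gas phase. Its partner with the low modes treated after Grimme is a 29.9 kcal/mol barrier in free energy (low modes after Grimme, 1 M) above the reactant at its lowest located minimum at ωB97M-V/def2-TZVP//B3LYP-D3(BJ)/def2-SVP in the gas phase.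

Where do we start the count? The path has a minimum of its own at the reactant end. Counting from there, we have a 29.8 kcal/mol barrier in electronic energy above the minimum at the reactant end of the path at ωB97M-V/def2-TZVP//B3LYP-D3(BJ)/def2-SVP in the gas phase.

Now to where the step leads, the silyl enol ether `C=C(O[SiH3])C1OCCO1`. The path ends with a reaction energy of -9.1 kcal/mol in electronic energy between the minima at the two ends of the path at ωB97M-V/def2-TZVP//B3LYP-D3(BJ)/def2-SVP in the gas phase. The calculation gives a reaction energy of -9.1 kcal/mol in electronic energy between the reactant and the product, each at its lowest located minimum at ωB97M-V/def2-TZVP//B3LYP-D3(BJ)/def2-SVP in the gas phase. We also have a reaction energy of -6.1 kcal/mol in electronic energy between the minima at the two ends of the path at B3LYP-D3(BJ)/def2-SVP in the gas phase. On the overall energy change, the blind forecast of -14.0 kcal/mol for the reaction energy in electronic energy between the reactant and the product, each at its lowest located minimum at ωB97M-V/def2-TZVP//B3LYP-D3(BJ)/def2-SVP in the gas phase proved 4.9 kcal/mol too low.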